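In the reactant an acetyl group is attached to a methylene carbon, and that methylene carbon is bonded to one end of a nitrogen-nitrogen double bond whose other end carries a hydroxyl group. The reaction as drawn is `C[C:9](=O)[CH2:1]/[N:4]=[N:3]/O>>C[C:9](=O)[N:3](O)[N:4]=[CH2:1]`. Its class: steps of two public data sets, computed anew, in which bonds between the same elements form, break and change their order in the same pattern.

The labels place the carbonyl carbon of the acetyl group at C9 and the methylene carbon at C1. N4 is the nitrogen bonded to C1, and N3 is the nitrogen bearing the hydroxyl group. C9 carries a methyl group and a carbonyl oxygen, and its third neighbour in the reactant is C1. C1 carries two hydrogens beside its bonds to C9 and N4. The four labelled atoms make up an open chain, running C9, C1, N4, N3.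

The acetyl group changes its point of attachment from C1 to N3, with N4 lying between those two atoms. C9-N3 forms, joining the carbonyl carbon to the nitrogen that bears the hydroxyl group. C1-C9 breaks, which detaches the acetyl group from the methylene carbon. C1-N4 rises to a double bond, and N3-N4 drops to a single bond. The methyl group, the carbonyl oxygen and the hydroxyl group keep their bonds as drawn, and every hydrogen stays on its atom, so reactant and product are isomers.

The product, `[CH2:1]=[N:4][N:3](O)[C:9](C)=O`, has a terminal methylene group doubly bonded to N4, and N3 now bears the acetyl group as its new substituent. At the saddle point the reacting atoms C9, C1, N4 and N3 form a ring of four atoms.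

Barriers from the minimum at the reactant end of the path, in electronic energy, in the gas phase, on geometries optimised at B3LYP-D3(BJ)/def2-SVP. This step's barrier reads 58.3 kcal/mol at M06-2X/def2-TZVP and 58.7 kcal/mol at ωB97M-V/def2-TZVP, a move by +0.4 kcal/mol. Among the 30 steps of its class computed alike the median move is -0.2 kcal/mol; between -0.7 kcal/mol and +0.5 kcal/mol lie eight of ten: this step lies inside that span. Between M06-2X/def2-TZVP and ωB97M-V/def2-TZVP the class's median move is small, -0.2 kcal/mol: on a next step of this class computed alike it is the allowance that counts: 0.7 kcal/mol around the barrier at M06-2X/def2-TZVP with the median added, as in eight of ten or more of these steps. For this step the sum is 58.1 kcal/mol and the barrier at ωB97M-V/def2-TZVP 58.7 kcal/mol: 0.6 kcal/mol apart, within the allowance; taken as it is, the barrier at M06-2X/def2-TZVP misses that at ωB97M-V/def2-TZVP by 0.4 kcal/mol; this step is one of the 30 steps counted.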